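A: Start with what the forecaster could see: the drawn structures, the list of bonds that change, and what was asked. It had no computed number in front of it, neither a length nor an energy.

B: And the structures themselves?

A: The reactant is `[O:3]=[C:2]1[O:1][C@H:4]2[CH2:6][C@@H:9]12`. A four-membered ring of C2, O1, C4 and C9 shares the edge between C4 and C9 with a three-membered ring that C6 completes. O3 sits on C2, outside both rings. The products are `[C-]#[O+]` and `C=CC=O`.

B: So three single bonds go and nothing new closes.

A: Yes. C2-C9 breaks, C4-C6 breaks, C2-O1 breaks. In the drawn product O1 is doubly bonded to C4, C6 is doubly bonded to C9, and C2 departs with O3, now triply bonded to it.

B: How did the reasoning on the barrier run?

A: The forecaster reasoned that two fused small rings store energy that would ease the climb. It thought that a stable diatomic and a conjugated partner would help as well. The forecaster judged that cutting three single bonds in one event would still carry a cost, and it expected a new lone pair on C2 to add to that cost.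

B: What about the geometry?

A: The forecaster expected the departure of C2 with O3 to lead, so that C2-C9 would be the most stretched bond. It reasoned that C2 should go readily since it pictured that carbon as the electron-poor centre. C4-C6 was expected to be elongated too, but to a smaller extent. The forecaster thought that this bond would come apart only once the four-membered ring was loosening.

B: And where on the path would the saddle point sit?

A: The forecaster pictured bonds stretched yet still short of separation, with the new double bonds only partly made. From that it expected a transition state in the middle of the path.

B: Then to the optimised structures. Where does C2-C9 begin?

A: The reactant minimum shows a C2-C9 distance of 1.51 Å at the reactant end of the path, and the saddle point shows a C2-C9 distance of 1.59 Å at the transition state. For this bond, the forecast of 2.05 Å for C2-C9 was 0.46 Å too long.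

B: Next the edge of the three-membered ring.

A: Here the calculation finds a C4-C6 distance of 1.48 Å at the reactant end of the path and then a C4-C6 distance of 2.13 Å at the transition state. The forecast of 1.85 Å for C4-C6 was 0.28 Å too short.

B: The third breaking bond had no estimate attached. What does it do?

A: The ring bond from the carbonyl carbon to oxygen has a C2-O1 distance of 1.39 Å at the reactant end of the path and a C2-O1 distance of 1.88 Å at the transition state. The vibration at the saddle point has a single imaginary frequency of 593i cm-1, and of the stretching of the three breaking bonds in the imaginary mode, C2-O1 makes up 56%.

B: Lengths are one yardstick. How far have the bonds come electronically?

A: A convention is needed here: bond orders are Wiberg bond orders in the IAO basis and charges are IAO charges, at B3LYP-D3(BJ)/def2-SVP. On that scale C2-C9 has covered 12% of the way to its product bond order at the transition state, while C4-C6 has covered 58% of the way to its product bond order. Likewise C2-O1 has covered 54% of the way to its product bond order. The forecast that C2-C9 would lead and be the most stretched bond does not hold.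

B: How do they compare along the path?

A: Along the path C4-C6 changes before C2-C9, and along the path C2-C9 lags behind C2-O1. Also, along the path the bonds change in one stage.

B: What is the average over all three?

A: The three breaking bonds have made 41% of their change in bond order on average at the transition state. As to the place of the saddle point, the blind forecast that the transition state would be central holds: the transition state is central.

B: That leaves the energies. Under which convention?

A: For all of them, energies are given in electronic energy at ωB97M-V/def2-TZVP//B3LYP-D3(BJ)/def2-SVP in the gas phase, unless something else is named, and a barrier is counted from the minimum at the reactant end of the path. The fragmentation comes with a reaction energy of -6.4 kcal/mol in electronic energy between the minima at the two ends of the path at ωB97M-V/def2-TZVP//B3LYP-D3(BJ)/def2-SVP in the gas phase.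

B: How high is the climb to the saddle point?

A: The computed profile has a 62.6 kcal/mol barrier in electronic energy above the minimum at the reactant end of the path at ωB97M-V/def2-TZVP//B3LYP-D3(BJ)/def2-SVP in the gas phase. On the height, the blind forecast of 32.0 kcal/mol for the barrier in electronic energy above the minimum at the reactant end of the path at ωB97M-V/def2-TZVP//B3LYP-D3(BJ)/def2-SVP in the gas phase was 30.6 kcal/mol too low.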